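Which groups sit on the reacting atoms of `C/[C:9](=[C:8](\O)[C:7]#N)[NH:3]C>>C[NH:3][C:7]#N.C[C:9]#[C:8]O`? C9 carries a methyl group and the amine nitrogen N3, which bears a hydrogen and a methyl group of its own. C8 carries a hydroxyl group and C7, the carbon of a cyano group. C8 and C9 share a double bond, and as drawn N3 and C7 stand on the same side of it.

Sorted by what happens to the bonds, this step stands with steps that start from one molecule, from a public data set, recomputed alike, in which likewise a carbon-nitrogen bond forms, a carbon-carbon bond breaks, a carbon-nitrogen bond breaks and a carbon-carbon double bond becomes a triple bond. Membership goes by the changing bonds and by which of them share an atom, not by what else the molecule bears; the largest member has 10 non-hydrogen atoms.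

What is the starting molecule? It is one open chain in which the hydroxyl group and the amine nitrogen stand on the same double bond, an enol and an enamine at once.

Which bonds change? The N3-C9 bond breaks and the C8-C7 bond breaks, while the new N3-C7 bond forms. At the saddle point N3, C7, C8 and C9 form a ring of four atoms.

What comes out? Two molecules do. In methylcyanamide `C[NH:3][C:7]#N`, N3 now bears the cyano carbon C7. In the ynol `C[C:9]#[C:8]O`, the C8-C9 bond is a triple bond, and C8 and C9 each bear one group besides it, the hydroxyl group and the methyl group.

Geometries from B3LYP-D3(BJ)/def2-SVP; on them electronic energies in the gas phase, barriers from the minimum at the reactant end of the path. From B3LYP/def2-SVP to B3LYP-D3(BJ)/def2-SVP this step's barrier goes from 82.2 kcal/mol to 82.3 kcal/mol: by +0.1 kcal/mol. Of its class 56 steps are computed alike: for them that move has a median of -0.1 kcal/mol, and eight of ten lie between -1.1 kcal/mol and +0.5 kcal/mol: this step lies inside that span. In the median the class hardly moves, by -0.1 kcal/mol: what matters is the allowance; for a next step of this class computed alike, add the class's median to its barrier at B3LYP/def2-SVP and allow 1.0 kcal/mol either way for the barrier at B3LYP-D3(BJ)/def2-SVP: in the class itself that held for eight of ten or more of the steps. With nothing added this step's barrier at B3LYP/def2-SVP lies 0.1 kcal/mol from the one at B3LYP-D3(BJ)/def2-SVP; the class's median brings it to 82.1 kcal/mol, which is 0.2 kcal/mol off: within the allowance; on this step the median added makes the miss larger, not smaller. This step is one of the 56 steps counted.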